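Look at the two molecules on the board, `CC[C@@:6]1(c2ccccc2Cl)[CH2:1][C:4](=O)[O:9]1` and `CC[C@@:6]1(c2cc(F)cc(F)c2)[CH2:1][C:4](=O)[O:9]1`. Each is a four-membered ring with one oxygen in it. What sits on the reacting atoms? C6 carries an ethyl group and an aryl ring, C1 is a plain methylene, C4 is the carbonyl carbon, and O9 links C4 to C6.

Here is the step as drawn for the first member: `CC[C@@:6]1(c2ccccc2Cl)[CH2:1][C:4](=O)[O:9]1>>CC[C:6](c1ccccc1Cl)=[CH2:1].O=[C:4]=[O:9]`. You can read off it that C1-C4 and C6-O9 break, while C1-C6 and O9-C4 each rise to a double bond. The ring falls apart into an alkene and carbon dioxide.

What differs between the members? Only the aryl ring on C6: 2-chlorophenyl in one, 3,5-difluorophenyl in the other. The change therefore stands directly on a reacting atom. The chlorine sits on the ring carbon next to the point of attachment, and the two fluorines sit in the meta positions.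

What would you forecast from the structures alone? The forecaster reasoned that positive charge would build up on C6. It argued that the two meta fluorines would only pull density away and should support that charge poorly. It thought that the chlorine would pull too but should hand some density back. It also expected the chlorine to gain room from the flattening of C6. The forecaster concluded that the 2-chlorophenyl member would have the lower barrier by a stated gap.

Barriers are counted from the reactant at its lowest located minimum; unless something else is named they are given in electronic energy, in the gas phase, at ωB97M-V/def2-TZVP//B3LYP-D3(BJ)/def2-SVP. The blind forecast that the 2-chlorophenyl member would have the lower barrier does not hold: the barrier in electronic energy above the reactant at its lowest located minimum at ωB97M-V/def2-TZVP//B3LYP-D3(BJ)/def2-SVP in the gas phase for the 3,5-difluorophenyl member, 40.2 kcal/mol, is lower than that for the 2-chlorophenyl member, 41.3 kcal/mol. On the size of the gap, the blind forecast of 2.0 kcal/mol for the gap by which the 2-chlorophenyl member would lie below the other, both barriers taken in electronic energy above the reactant at its lowest located minimum at ωB97M-V/def2-TZVP//B3LYP-D3(BJ)/def2-SVP in the gas phase, came out 3.1 kcal/mol too large. Across the pair, in the calculation, the barrier in electronic energy above the reactant at its lowest located minimum at ωB97M-V/def2-TZVP//B3LYP-D3(BJ)/def2-SVP in the gas phase of the 2-chlorophenyl member lies 1.1 kcal/mol above that of the 3,5-difluorophenyl member.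

Now you turn to the transition states. By bond order is meant the Wiberg bond order in the IAO basis, by charge the IAO charge, at B3LYP-D3(BJ)/def2-SVP. The group stands on C6. The bond to ask about next is C6-O9, and with it C1-C4. At the transition state of the 2-chlorophenyl member, C1-C4 is less advanced than C6-O9. At the transition state of the 3,5-difluorophenyl member, C6-O9 is further along than C1-C4.

What about the distances and the charges on the four ring atoms? The two members are about the same in the C1-C4 distance, the C6-O9 distance, the charge on C1, the charge on C6, the charge on O9 and the charge on C4, all at the transition state. And where does the saddle point sit along the path? The transition state is central in both members.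

Where does the step end? The reaction energy in electronic energy between the separate, relaxed molecules of the two sides at ωB97M-V/def2-TZVP//B3LYP-D3(BJ)/def2-SVP in the gas phase for the 2-chlorophenyl member, -4.7 kcal/mol, is higher than that for the 3,5-difluorophenyl member, -6.5 kcal/mol.

One last look at the two barriers, on the geometry's own footing: the barrier in electronic energy above the reactant at its lowest located minimum at B3LYP-D3(BJ)/def2-SVP in the gas phase for the 3,5-difluorophenyl member, 34.0 kcal/mol, is lower than that for the 2-chlorophenyl member, 35.8 kcal/mol.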